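`Fc1cccc([C:6]#[N+:5][O-:1])c1.C[C:4](C)=[CH2:7]`

Five atoms carry every change in this step: O1, N5 and C6 of `Fc1cccc([C:6]#[N+:5][O-:1])c1`, and C7 and C4 of `C[C:4](C)=[CH2:7]`. At the saddle point these reacting atoms form a ring of five. Before any energy is quoted, it is worth asking what the drawn structures already fix.

O1 bears the formal negative charge and N5 the positive one, and C6 is joined to the fluorinated phenyl ring. In the alkene, C4 holds the two methyl groups and C7 is the methylene end. The product is `C[C:4]1(C)[O:1][N:5]=[C:6](c2cccc(F)c2)[CH2:7]1`. Reading it against the two starting molecules, C6-C7 forms and O1-C4 forms. C6-N5, drawn triple at the start, is drawn double in the product. C7-C4 drops to a single bond. The oxygen thus ends up on the carbon with the two methyl groups, and the methylene carbon on C6.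

What has to be known next? How high does the saddle point lie above the two separate molecules? And how does that height depend on the level at which the energy is evaluated? A convention comes before any number: energies are given in electronic energy at B3LYP-D3(BJ)/def2-SVP in the gas phase, unless something else is named, and a barrier is counted from the separated molecules. The saddle point and the minima on both sides were optimised at B3LYP-D3(BJ)/def2-SVP, and every other level is a single point on those structures.

At the geometry's own level the calculation finds a 7.9 kcal/mol barrier in electronic energy above the separated molecules at B3LYP-D3(BJ)/def2-SVP in the gas phase. The accompanying figure for the whole step is a reaction energy of -46.6 kcal/mol in electronic energy between the separate, relaxed molecules of the two sides at B3LYP-D3(BJ)/def2-SVP in the gas phase.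

What does the dispersion term contribute to that barrier? The next single point yields a 15.0 kcal/mol barrier in electronic energy above the separated molecules at B3LYP/def2-SVP//B3LYP-D3(BJ)/def2-SVP in the gas phase. Stated as a difference, at B3LYP-D3(BJ)/def2-SVP, in electronic energy, the D3(BJ) dispersion term lowers the barrier, counted from the separated molecules, by 7.0 kcal/mol. For the step as a whole, the same calculation returns a reaction energy of -39.7 kcal/mol in electronic energy between the separate, relaxed molecules of the two sides at B3LYP/def2-SVP//B3LYP-D3(BJ)/def2-SVP in the gas phase.

What does the second family of levels say of the same saddle point? Taking its two basis sets in turn, the single points begin with an 11.7 kcal/mol barrier in electronic energy above the separated molecules at M06-2X/6-31G(d)//B3LYP-D3(BJ)/def2-SVP in the gas phase. As for the shift, set against B3LYP-D3(BJ)/def2-SVP, M06-2X/6-31G(d)//B3LYP-D3(BJ)/def2-SVP raises the barrier, counted from the separated molecules, by 3.8 kcal/mol, both in electronic energy in the gas phase. The step itself comes out with a reaction energy of -56.5 kcal/mol in electronic energy between the separate, relaxed molecules of the two sides at M06-2X/6-31G(d)//B3LYP-D3(BJ)/def2-SVP in the gas phase.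

One level remains to be asked about. Here the computed result is a 13.3 kcal/mol barrier in electronic energy above the separated molecules at M06-2X/6-311+G(d,p)//B3LYP-D3(BJ)/def2-SVP in the gas phase, and the step shows a reaction energy of -52.1 kcal/mol in electronic energy between the separate, relaxed molecules of the two sides at M06-2X/6-311+G(d,p)//B3LYP-D3(BJ)/def2-SVP in the gas phase. As for the shift against the geometry's own level, set against B3LYP-D3(BJ)/def2-SVP, M06-2X/6-311+G(d,p)//B3LYP-D3(BJ)/def2-SVP raises the barrier, counted from the separated molecules, by 5.3 kcal/mol, both in electronic energy in the gas phase.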